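Which groups sit on and next to the reacting atoms in `CC(=O)[N-:7][N+:4](C)=[CH2:9].CC(=O)O[CH:1]=[CH2:2]>>CC(=O)O[C@@H:1]1[N:7](C(C)=O)[N:4](C)[CH2:9][CH2:2]1`? In the azomethine imine, N7 bears an acetyl group and a formal negative charge. N7 is bonded to N4, which bears a methyl group and a formal positive charge. N4 is joined by a double bond to C9, a methylene end with two hydrogens. In the alkene, vinyl acetate, C1 bears one hydrogen and the oxygen of an acetoxy group. Its double bond runs to C2, the methylene end of that molecule. The step drawn here, read from left to right, is a 1,3-dipolar cycloaddition of an azomethine imine to an alkene.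

Which atoms meet? The azomethine imine offers the chain N7, N4, C9, and its two ends are N7 and C9. The alkene offers C1 and C2.

Which bonds change? Two bonds form. C9-C2 is a new bond between the two methylene ends, and N7-C1 is a new bond between the acetyl-bearing nitrogen and the acetoxy-bearing carbon. C9-N4 drops to a single bond, and C2-C1 drops to a single bond.

Which shape does the transition state of this step have? It is exo.

What is new in the product, `CC(=O)O[C@H:1]1[CH2:2][CH2:9][N:4](C)[N:7]1C(C)=O`? It holds a saturated five-membered ring with two adjacent nitrogens. C1 now bears the acetoxy group, one hydrogen and N7, and it is drawn with a defined configuration. N7 bears the acetyl group and N4 the methyl group, and neither nitrogen carries a formal charge. C9 and C2 are now ring methylene groups.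

On geometries from B3LYP-D3(BJ)/def2-SVP throughout: electronic energies in the gas phase, with barriers from the separated molecules. This step's barrier is 4.3 kcal/mol at B3LYP-D3(BJ)/def2-SVP and 11.0 kcal/mol at ωB97M-V/def2-TZVP: it moves by +6.7 kcal/mol. For that change the class's median is +5.7 kcal/mol over 95 steps computed alike; eight of ten lie between +5.0 kcal/mol and +7.1 kcal/mol; this step lies inside that span. A next step of this class computed alike: its barrier at B3LYP-D3(BJ)/def2-SVP plus the class's median, give or take 1.4 kcal/mol, is what to expect at ωB97M-V/def2-TZVP: it held in eight of ten or more of these steps. For this step too the sum came within the allowance: 10.0 kcal/mol, 1.0 kcal/mol from its barrier at ωB97M-V/def2-TZVP; taken as it is, the barrier at B3LYP-D3(BJ)/def2-SVP misses that at ωB97M-V/def2-TZVP by 6.7 kcal/mol; this step is one of the 95 steps counted.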